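Question: for the step `[H]/N=[C:3]1/[N:7]=[C:1](OC)C[O:4]1>>CO[C:1]1([N:7]=[C:3]=N)C[O:4]1`, how high is the barrier, how long are the two changing carbon-oxygen bonds at the saddle point, and where along the path does that saddle point lie?

The forecaster could see the two drawn structures, the list of bonds that change, the level and the medium. It saw no energy, no distance and no bond order from the calculation. The reactant `[H]/N=[C:3]1/[N:7]=[C:1](OC)C[O:4]1` is a five-membered ring in which O4 is bonded to C3 and, through a methylene group, linked to C1. C1 carries a methoxy group and is drawn with a double bond to N7. C3 carries the exocyclic imino nitrogen. In the product `CO[C:1]1([N:7]=[C:3]=N)C[O:4]1` O4 belongs to a three-membered ring with C1 and the methylene carbon. C3 stands in an open chain between its two nitrogen atoms. The bond C3-O4 breaks and C1-O4 forms, while C1-N7 drops to a single bond and C3-N7 rises to a double bond. The reacting atoms C1, N7, C3 and O4 make up a ring of four atoms at the transition state.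

The forecaster reasoned that a delocalised five-membered ring would be traded for a three-membered ring and a cumulated chain. It expected the step to cost energy for that reason, and it concluded that the transition state should look much like the product. The forecaster pictured a heterolytic cleavage at C3, in which the nitrogen lone pairs would push toward the new chain. It thought that the oxygen set free would be caught by C1. The forecaster argued that the methoxy group should help this attack, but that bringing O4 onto C1 during ring opening would be costly. The forecaster judged that the bond to be broken should have partial double character. From this and from the closing of a three-membered ring it expected a high barrier. For the geometry it expected a forming bond already fairly short, though beyond its final length, and a breaking bond considerably stretched.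

Now the calculation, beginning with geometry. The new bond ends as a C1-O4 distance of 1.41 Å at the product end of the path, and the optimised saddle point has a C1-O4 distance of 2.02 Å at the transition state. On this distance, the forecast of 1.92 Å for C1-O4 was 0.10 Å too short, which counts as a hit. The bond that opens starts from a C3-O4 distance of 1.40 Å at the reactant end of the path, and the saddle point shows a C3-O4 distance of 2.35 Å at the transition state. The forecast of 2.10 Å for C3-O4 was 0.25 Å too short.

How far have the bonds come at that point? For what follows, by bond order is meant the Wiberg bond order in the IAO basis, by charge the IAO charge, at B3LYP-D3(BJ)/def2-SVP. In these terms C1-O4 has made 36% of its change in bond order at the transition state, whereas C3-O4 has made 87% of its change in bond order. The oxygen atom carries a charge of -0.37 e on O4 at the reactant end of the path and a charge of -0.62 e on O4 at the transition state. Over both bonds, on average the two forming and breaking bonds stand at 61% of their change in bond order. As for the place of the saddle point on the path, the blind forecast that the transition state would be late holds: the saddle point is late.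

The energies remain. Their convention: what follows is electronic energy at ωB97M-V/def2-TZVP on geometries from B3LYP-D3(BJ)/def2-SVP in the gas phase wherever nothing else is named, with each barrier counted from the minimum at the reactant end of the path. The two ends of the path are separated by a 39.0 kcal/mol reaction energy in electronic energy between the minima at the two ends of the path at ωB97M-V/def2-TZVP//B3LYP-D3(BJ)/def2-SVP in the gas phase. A first estimate is a barrier in electronic energy above the minimum at the reactant end of the path at B3LYP-D3(BJ)/def2-SVP in the gas phase that comes to 60.6 kcal/mol. A second functional yields a barrier in electronic energy above the minimum at the reactant end of the path at M06-2X/def2-TZVP//B3LYP-D3(BJ)/def2-SVP in the gas phase that comes to 66.6 kcal/mol. The climb to be judged is a barrier in electronic energy above the minimum at the reactant end of the path at ωB97M-V/def2-TZVP//B3LYP-D3(BJ)/def2-SVP in the gas phase that comes to 64.6 kcal/mol. Against this value, the blind forecast of 50.0 kcal/mol for the barrier in electronic energy above the minimum at the reactant end of the path at ωB97M-V/def2-TZVP//B3LYP-D3(BJ)/def2-SVP in the gas phase was 14.6 kcal/mol too low.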